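`CC[c:5]1o[cH:7][cH:3][cH:9]1.O=C[CH:8]=[CH2:2]`

On C5 of the five-membered ring sits the group that varies. C5 is a reacting atom, bonded to the ring oxygen and to C9. C7, the other ring carbon bonded to that oxygen, carries hydrogen. In the partner `O=C[CH:8]=[CH2:2]`, C8 carries the formyl group and C2 is the methylene end. The ethyl member shows the layout: `CC[c:5]1o[cH:7][cH:3][cH:9]1.O=C[CH:8]=[CH2:2]>>CC[C@:5]12O[C@H:7]([CH:3]=[CH:9]1)[C@H:8](C=O)[CH2:2]2`.

What do all five share? In every member C5-C2 forms and C7-C8 forms, and the reacting atoms make a ring of six atoms at the transition state. C9-C3 rises to a double bond, while C5-C9, C3-C7 and C2-C8 each drop to a single bond. The ring oxygen remains as a bridge between C5 and C7 in the drawn product.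

What differs, and where? The group is bonded directly to C5 and stands two bonds from C7, through the ring oxygen. The atom bonded to C5 sorts the members. The ethyl member, `CCc1ccco1`, attaches through carbon. The methylthio member, `CSc1ccco1`, and the methoxy member, `COc1ccco1`, attach through sulfur and oxygen, each carrying a methyl group. The chloro member, `Clc1ccco1`, attaches through chlorine, which carries nothing further. The acetamido member, `CC(=O)Nc1ccco1`, attaches through nitrogen, which carries a hydrogen and an acetyl group.

How high is the barrier, and how much does the group on C5 move it? What follows is electronic energy at ωB97M-V/def2-TZVP on geometries from B3LYP-D3(BJ)/def2-SVP in the gas phase wherever nothing else is named, with each barrier counted from the separated molecules. The barrier in electronic energy above the separated molecules at ωB97M-V/def2-TZVP//B3LYP-D3(BJ)/def2-SVP in the gas phase for the ethyl member, 17.1 kcal/mol, is lower than that for the methylthio member, 18.8 kcal/mol. Next stands a 17.6 kcal/mol barrier in electronic energy above the separated molecules at ωB97M-V/def2-TZVP//B3LYP-D3(BJ)/def2-SVP in the gas phase for the chloro member. The barrier in electronic energy above the separated molecules at ωB97M-V/def2-TZVP//B3LYP-D3(BJ)/def2-SVP in the gas phase for the methoxy member, 17.9 kcal/mol, and that for the acetamido member, 18.0 kcal/mol, are about the same. The calculation finds a range of 1.7 kcal/mol between the lowest and the highest value of the barrier in electronic energy above the separated molecules at ωB97M-V/def2-TZVP//B3LYP-D3(BJ)/def2-SVP in the gas phase in the series.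

Does the energy of the whole reaction change from member to member along with the barrier? The calculation gives a reaction energy for the ethyl member of -12.6 kcal/mol in electronic energy between the separate, relaxed molecules of the two sides at ωB97M-V/def2-TZVP//B3LYP-D3(BJ)/def2-SVP in the gas phase. Next to it stands a reaction energy for the methylthio member of -13.1 kcal/mol in electronic energy between the separate, relaxed molecules of the two sides at ωB97M-V/def2-TZVP//B3LYP-D3(BJ)/def2-SVP in the gas phase. Then comes a reaction energy for the chloro member of -15.3 kcal/mol in electronic energy between the separate, relaxed molecules of the two sides at ωB97M-V/def2-TZVP//B3LYP-D3(BJ)/def2-SVP in the gas phase. After that stands a reaction energy for the methoxy member of -14.1 kcal/mol in electronic energy between the separate, relaxed molecules of the two sides at ωB97M-V/def2-TZVP//B3LYP-D3(BJ)/def2-SVP in the gas phase. Beside these stands a reaction energy for the acetamido member of -13.4 kcal/mol in electronic energy between the separate, relaxed molecules of the two sides at ωB97M-V/def2-TZVP//B3LYP-D3(BJ)/def2-SVP in the gas phase.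

What happens to the charge on the atoms of the bond next to the group? The charges are IAO charges and the bond orders are of Wiberg's kind, in the IAO basis, at B3LYP-D3(BJ)/def2-SVP. In rising order of the charge on C5 at the transition state: the methylthio member, 0.08 e; the chloro member, 0.17 e; the ethyl member, 0.21 e; the acetamido member, 0.28 e; the methoxy member, 0.38 e. And at C2, across the forming bond? In rising order of the charge on C2 at the transition state: the methoxy member, -0.27 e; the acetamido member, -0.24 e, and the chloro member, -0.24 e, and the ethyl member, -0.24 e, and the methylthio member, -0.24 e, about the same.

Where on the path does the saddle point stand, and how long is the bond at the group? The transition state is central in all five members. The optimised structures have C5-C2 at 1.88 Å at the transition state of the ethyl member, C5-C2 at 1.91 Å at the transition state of the methylthio member and C5-C2 at 1.92 Å at the transition state of the chloro member. The remaining two have C5-C2 at 1.96 Å at the transition state of the methoxy member and C5-C2 at 1.91 Å at the transition state of the acetamido member.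

Which of the two new bonds has come further? At the transition state of the ethyl member, C5-C2 is further along than C7-C8, and at the transition state of the methylthio member, C7-C8 is less advanced than C5-C2. C5-C2 is further along than C7-C8 at the transition state of the chloro member, and at the transition state of the methoxy member, C7-C8 is less advanced than C5-C2. At the transition state of the acetamido member, C7-C8 is less advanced than C5-C2.

How evenly do the two bonds change? The calculation reports a synchronicity of 0.60 at the transition state of the ethyl member, a synchronicity of 0.66 at the transition state of the methylthio member and a synchronicity of 0.65 at the transition state of the chloro member. Alongside these stand a synchronicity of 0.74 at the transition state of the methoxy member and a synchronicity of 0.59 at the transition state of the acetamido member.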